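In `Cl[C:1]#[N+:9][O-:7].c1coc([C:8]#[N:5])n1>>Cl[c:1]1[n:9][o:7][c:8](-c2ncco2)[n:5]1`, a chlorine atom sits on C1, the carbon end of the nitrile oxide, while the oxygen end O7 carries the formal negative charge and the nitrogen N9 the formal positive charge. On the other partner, the cyano carbon C8 is attached to an oxazole ring, at the ring carbon that lies between the ring oxygen and the ring nitrogen. The step drawn here, read from left to right, is a 1,3-dipolar cycloaddition of a nitrile oxide to a cyano group. The left side holds two separate molecules, the nitrile oxide `[O-:7][N+:9]#[C:1]Cl` and the cyano-substituted oxazole `[N:5]#[C:8]c1ncco1`. The right side holds one molecule, `Cl[c:1]1[n:9][o:7][c:8](-c2ncco2)[n:5]1`, in which the oxazole ring is joined by a single bond to a new five-membered oxadiazole ring bearing the chlorine. Two bonds form: C1-N5 links the nitrile oxide's carbon to the cyano nitrogen, and O7-C8 links its oxygen to the cyano carbon. No connection between two atoms is gone on the product side. The triple bonds C1-N9 and N5-C8 of the left side appear on the right as bonds of the new ring, and the product is drawn with every atom formally neutral. The new ring is made of the atoms C1, N9, O7, C8 and N5. In this class two molecules become one; a single level serves throughout, B3LYP-D3(BJ)/def2-SVP in the gas phase, for geometries and harmonic frequencies too; both reaction energies are taken between the separate, relaxed molecules of the two sides, the reactant side's energy being taken off the product side's; each species counts as an ideal gas at 1 atm, 298.15 K. The electronic reaction energy of this step, -65.0 kcal/mol, becomes -46.7 kcal/mol in free energy: the correction amounts to +18.3 kcal/mol. By itself the entropy term is +16.1 kcal/mol: of two molecules' translation and rotation only one molecule's is left in the product; the rest of the correction, +2.2 kcal/mol, is zero-point energy and thermal enthalpy. For the 22,021 computed steps of whatever class in which two molecules become one, the largest with 28 non-hydrogen atoms, the middle one of the corrections is +18.1 kcal/mol; four in five stay between +16.1 kcal/mol and +19.7 kcal/mol; without a class to go by, the estimate is the electronic reaction energy plus 18.1 kcal/mol, give or take 2.0 kcal/mol. That count is mostly of cycloadditions, though, and a whole class of any kind can lie outside its margin, often at about 15 kcal/mol. In this class by itself 66 steps are counted: a median correction of +17.4 kcal/mol, with four in five from +16.2 kcal/mol to +18.4 kcal/mol; the step told here stands inside that range. The finer rule puts the reaction energy in free energy of a further step of the class at its electronic reaction energy plus 17.4 kcal/mol, margin 1.2 kcal/mol (how far that range reaches from its median); such a margin covers the correction alone and says nothing of how accurate either reaction energy is. Here the rule by the count of molecules yields -46.9 kcal/mol and the calculation -46.7 kcal/mol: a gap of 0.2 kcal/mol, inside that rule's margin of 2.0 kcal/mol. The class's rule, worked likewise: -65.0 kcal/mol plus 17.4 kcal/mol gives -47.6 kcal/mol, 0.9 kcal/mol from the computed -46.7 kcal/mol, inside the class's margin of 1.2 kcal/mol; of the two the rule by the count of molecules lands nearer.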